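Let us take this case slowly, you and I. Begin with what the forecaster could see. It had the two drawn structures, the list of bonds that change, the level and the medium. It had no number from any calculation. You are in the same position for the next minute, so look at the drawing: `C[C:7](C)([C-:2]=[NH2+:5])[C:6](=O)O>>C[C:7](C)=[C:2]([C:6](=O)O)[NH2:5]`.

What does the reactant `C[C:7](C)([C-:2]=[NH2+:5])[C:6](=O)O` show you? C7 is a quaternary carbon with two methyl groups, the carboxyl carbon C6 and C2 attached. C2 carries a formal negative charge and is drawn with a double bond to N5, which carries the formal positive charge. In the product `C[C:7](C)=[C:2]([NH2:5])[C:6](=O)O` the formal charges are gone. The carboxyl group now stands on C2, and N5 is drawn as a plain amino group.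

Which bonds must change? C6-C2 forms. C6-C7 breaks. C2-C7 rises to a double bond, and C2-N5 drops to a single bond. C6, C7 and C2 are the three reacting carbons, so the carboxyl carbon passes over a ring of three atoms on its way from one neighbour to the other.

Now the forecast. The forecaster reasoned that a charge-separated reactant going to a neutral, conjugated product should release a great deal of energy. It thought that an acyl-type carbon should migrate readily to an anionic centre, since the lone pair on C2 could reach the empty orbital of the carbonyl carbon across the three-membered bridge. The forecaster argued that this bridge would be reached before much bond breaking had taken place. From these two points the forecaster concluded that the transition state should be early. C6-C7 was expected to be only somewhat stretched, and C6-C2 was expected to be still long. The forecaster held that neutralisation of charge and conjugation would begin to pay off early on the path, so the barrier should be moderate.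

Now turn to the calculation, geometry first. How far apart are the three carbons at the saddle point? The calculation gives 1.71 Å for C6-C2 and 1.73 Å for C6-C7 at the transition state. For scale, the path starts with C6-C7 at 1.52 Å at the reactant end of the path and closes with C6-C2 at 1.49 Å at the product end of the path. As for the course of the path, the path has a single stage.

How far have the bonds themselves changed? A word on the measure comes before the answer: the bond orders are of Wiberg's kind, in the IAO basis and the charges are IAO charges, at B3LYP-D3(BJ)/def2-SVP. By that measure the calculation finds C6-C2 with a bond order of 0.61 at the transition state and C6-C7 with a bond order of 0.58. The two flanking bonds are caught on the way as well, with C2-N5 with a bond order of 1.42 and C2-C7 with a bond order of 1.20. Expressed as progress, C6-C2 has made 58% of its change in bond order, while C6-C7 has made 40% of its change in bond order. The calculation also finds that on average the two forming and breaking bonds stand at 49% of their change in bond order.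

Does charge move with the carboxyl group? On the receiving carbon the calculation puts -0.15 e on C2 at the reactant end of the path and then -0.06 e on C2 at the transition state. The migrating carbon carries 0.50 e on C6 at the reactant end of the path and 0.49 e on C6 at the transition state.

Now you need energies, and with them a convention: unless something else is named, an energy here is an electronic energy at ωB97M-V/def2-TZVP on geometries from B3LYP-D3(BJ)/def2-SVP in the gas phase, and a barrier is counted from the minimum at the reactant end of the path. How high is the climb? According to the calculation, the same saddle point gives a barrier in electronic energy above the minimum at the reactant end of the path in the gas phase of 26.1 kcal/mol at B3LYP-D3(BJ)/def2-SVP, 27.6 kcal/mol at M06-2X/def2-TZVP and 29.4 kcal/mol at ωB97M-V/def2-TZVP. And what lies on the other side? The calculation gives a reaction energy of -30.4 kcal/mol in electronic energy between the minima at the two ends of the path at ωB97M-V/def2-TZVP//B3LYP-D3(BJ)/def2-SVP in the gas phase.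

That leaves the guesses, one at a time. On the new bond: the blind forecast of 2.05 Å for C6-C2 at the transition state came out 0.34 Å too long. On the bond that is given up: the forecast of 1.82 Å for C6-C7 came out 0.09 Å too long, which counts as a hit. On where the saddle point lies along the path: the blind forecast that the transition state would be early does not hold: the transition state is central. On the height of the climb: the blind forecast of 16.0 kcal/mol for the barrier in electronic energy above the minimum at the reactant end of the path at ωB97M-V/def2-TZVP//B3LYP-D3(BJ)/def2-SVP in the gas phase came out 13.4 kcal/mol too low.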